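Reading the groups off `COC(=O)[C:9]1=[CH:8][C@@H:2]2[C@H](C)[C@@H](Br)[C@H:7]1[O:3][C:4]2=O>>COC(=O)[C:9]1=[CH:7][C@H](Br)[C@@H](C)[CH:2]=[CH:8]1.O=[C:4]=[O:3]`: a methyl ester group sits on C9, and C9 is double-bonded to C8, which carries one hydrogen. C7 carries one hydrogen and is joined to C9, to O3 and to a ring carbon bearing bromine. C2 carries one hydrogen and is joined to C8, to C4 and to a ring carbon bearing a methyl group. Those two substituted carbons are bonded to each other. The starting molecule has a six-membered carbon ring. Going round it: C9, C8, C2, the methyl-bearing carbon, the bromine-bearing carbon, C7, and back to C9. C4 is a carbonyl carbon, and through O3 it links C2 to C7 across that ring.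

Now the change. C2-C4 breaks and C7-O3 breaks, which frees C4 and its two oxygens as carbon dioxide, and O3-C4 rises to a double bond. In the carbon ring, C2-C8 rises to a double bond, C9-C7 rises to a double bond, and C8-C9 drops to a single bond. C7 now bears the bromine-bearing carbon and C9 by way of its new double bond, with no oxygen on it.

A card (the numbers of one class's reactions, counted together) of this reaction's class rests on 30 reactions that we have computed ourselves; each is, as drawn, a retro-Diels-Alder loss of carbon dioxide from the bicyclic adduct of a 2-pyrone and an alkene; without exception they start from the adduct of 2-pyrone, methyl 2-pyrone-3-carboxylate or methyl 2-pyrone-5-carboxylate, and an alkene that bears two or three groups on its double bond. Measured from the minimum at the reactant end of the path, every barrier here is an electronic energy at ωB97M-V/def2-TZVP//B3LYP-D3(BJ)/def2-SVP in the gas phase. Eight of ten barriers of the card lie between 37.2 kcal/mol and 40.1 kcal/mol; the median is 38.5 kcal/mol. How far the median of the others carries as an estimate, the members show: left out in turn and given it, they are missed by 1.2 kcal/mol on the mean; for 93% of them it lies within two kcal/mol. The card's estimate for this reaction, made without it, comes to 38.4 kcal/mol. This reaction's calculated barrier is 40.1 kcal/mol. Of the card's barriers eight in ten fill a range, and this one lies at its upper edge, within 0.1 kcal/mol of that end. Estimate and calculation lie 1.7 kcal/mol apart, the estimate too low; on the mean the card errs by 1.2 kcal/mol, so this miss is the larger. At the saddle point, C2-C4 measures 1.77 Å to 1.85 Å in eight of ten of the card's reactions, 1.81 Å by the card's estimate and 1.85 Å in the calculation; C7-O3 measures 2.11 Å to 2.23 Å in eight of ten of the card's reactions, 2.17 Å by the card's estimate and 2.10 Å in the calculation.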